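`COC(=O)C[N:4]=[N+:5]=[N-:7].C[C:3](C)=[CH2:1]`

We start with the ring of five reacting atoms at the saddle point, N4, N5, N7, C3 and C1, and beneath it we write the whole reaction: `COC(=O)C[N:4]=[N+:5]=[N-:7].C[C:3](C)=[CH2:1]>>COC(=O)C[N:4]1[N:5]=[N:7][C:3](C)(C)[CH2:1]1`. Let us walk round the atoms on the left of the arrow. The azide chain runs N4, N5, N7, and N4 carries a methylene group bonded to the ester group. In the alkene, C1 is the methylene end and C3 bears two methyl groups. On the right of the arrow, N4 is bonded to C1 and N7 is bonded to C3. Two bonds form, N4-C1 and N7-C3. C1-C3 drops to a single bond, and N4-N5 drops to a single bond as well.

As drawn, from left to right, this step is a 1,3-dipolar cycloaddition of an azide to an alkene.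

We take the saddle point and the minima on both sides as optimised at B3LYP-D3(BJ)/def2-SVP. Every other level on our board is a single point on those structures. Three questions stay open. How high is the barrier at the level that found the saddle point? What reaction energy belongs beside it? And how far do those numbers differ when we hold the structures and change the level?

One convention for the whole board: unless the sentence names something else, read every energy as electronic energy at B3LYP-D3(BJ)/def2-SVP in the gas phase and every barrier as measured from the separated molecules. The calculation gives a 14.2 kcal/mol barrier at B3LYP-D3(BJ)/def2-SVP in the gas phase, in electronic energy, above the separated molecules. Between the two ends of the step stands a -30.8 kcal/mol reaction energy at B3LYP-D3(BJ)/def2-SVP in the gas phase, in electronic energy, between the separate, relaxed molecules of the two sides.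

Now we hold the functional and swap the basis set. On those geometries we find a 13.3 kcal/mol barrier at B3LYP-D3(BJ)/6-31G(d)//B3LYP-D3(BJ)/def2-SVP in the gas phase, in electronic energy, above the separated molecules. For the two ends of the step we write down a -32.2 kcal/mol reaction energy at B3LYP-D3(BJ)/6-31G(d)//B3LYP-D3(BJ)/def2-SVP in the gas phase, in electronic energy, between the separate, relaxed molecules of the two sides. From B3LYP-D3(BJ)/def2-SVP to B3LYP-D3(BJ)/6-31G(d)//B3LYP-D3(BJ)/def2-SVP the barrier, counted from the separated molecules, moves by 0.9 kcal/mol: the two values count as about the same; both barriers are in electronic energy in the gas phase.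

Next we hold the basis set of the optimisation and swap the functional. On the same geometries we now have a 14.4 kcal/mol barrier at PBE0-D3(BJ)/def2-SVP//B3LYP-D3(BJ)/def2-SVP in the gas phase, in electronic energy, above the separated molecules. Beside it on the board goes a -38.1 kcal/mol reaction energy at PBE0-D3(BJ)/def2-SVP//B3LYP-D3(BJ)/def2-SVP in the gas phase, in electronic energy, between the separate, relaxed molecules of the two sides. From B3LYP-D3(BJ)/def2-SVP to PBE0-D3(BJ)/def2-SVP//B3LYP-D3(BJ)/def2-SVP the barrier, counted from the separated molecules, moves by 0.2 kcal/mol: the two values count as about the same; both barriers are in electronic energy in the gas phase.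

One level remains, and it differs from the level of the optimisation in functional and in basis set alike. On those geometries the calculation comes to an 18.1 kcal/mol barrier at M06-2X/6-31G(d)//B3LYP-D3(BJ)/def2-SVP in the gas phase, in electronic energy, above the separated molecules. The step as a whole stands at a -38.0 kcal/mol reaction energy at M06-2X/6-31G(d)//B3LYP-D3(BJ)/def2-SVP in the gas phase, in electronic energy, between the separate, relaxed molecules of the two sides. From B3LYP-D3(BJ)/def2-SVP to M06-2X/6-31G(d)//B3LYP-D3(BJ)/def2-SVP the barrier, counted from the separated molecules, rises by 3.9 kcal/mol; both barriers are in electronic energy in the gas phase. Outside that comparison, ωB97M-V/def2-TZVP, which benchmarks usually find more accurate, gives this step a barrier of 20.9 kcal/mol and a reaction energy of -33.5 kcal/mol on the same geometries.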